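Here is the step, and you read two bond changes off it: `C1=C(CC[N:9](CCCC#Cc2cnccc2)C1)c1ccccc1.C[CH2:7][Br:5]>>C[CH2:7][N@@+:9]1(CCCC#Cc2cccnc2)CC=C(c2ccccc2)CC1.[Br-:5]`. N9-C7 forms; C7-Br5 breaks. What happens here is a halide displacement at carbon by a tertiary amine.

What do you see around those atoms? The substrate carries a six-membered ring with one nitrogen and one carbon-carbon double bond. That ring nitrogen is N9, with three carbon neighbours. C7 is the methylene carbon of the bromoethane, bonded to Br5. In the product N9 has four carbon neighbours and a formal positive charge, and Br5 stands alone as bromide.

Now, what is open? How high is the saddle point between these two sides? Which kind of energy do you quote it in? And from which zero do you count it?

Before any number, fix the convention: the scale is gas-phase electronic energy, from the separated molecules, save where noted. The source of the energies and coordinates is OrbMol v2 (a neural network potential).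

What do you get on that convention? The calculation yields a 22.4 kcal/mol barrier in electronic energy above the separated molecules. Is that the barrier? It is one correct number among several. The barrier is that of one starting conformer.

Take the kind of energy next, going from bare electronic energy to free energy. Treating low modes after Grimme means that each vibration's entropy lies between that of a harmonic oscillator and that of a free rotor, the softer the vibration the closer to the rotor, while zero-point energy and enthalpy stay harmonic. Free energy (low modes after Grimme, 298 K, 1 atm) instead of electronic energy lifts the barrier counted from the isolated molecules by 14.1 kcal/mol. For this step you then quote a 36.5 kcal/mol barrier in free energy above the isolated molecules.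

And the zero? You can count the two partners apart, or from the minimum that they form with each other. Counting from the complex of the two partners instead of the separate molecules adds 4.9 kcal/mol to the electronic barrier. Electronic energy on that count comes to a 27.3 kcal/mol barrier in electronic energy above the two partners' complex. Turn to free energy on that same count and you have a 28.7 kcal/mol barrier in free energy above the complex of the two partners. The potential was built to copy ωB97M-V with def2-TZVPD.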